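At the reactant end of the path, before any bond has started to change, two separate molecules are present. The first is a four-carbon alkyne, `C[C:4]#[C:8]C`. Its triple bond joins C4 and C8, and each of these two carbons carries one methyl group and nothing else. The second molecule is a chloroborane, `c1ccc2c(c1)O[B:6]([Cl:5])O2`. Its boron atom, B6, is bonded to Cl5 and to two oxygen atoms, and it carries no carbon. Those two oxygens belong to a ring of five members: boron, two oxygens and two carbons. The same two carbons are also part of a benzene ring, fused to the ring that holds boron. The reaction as drawn is `C[C:4]#[C:8]C.c1ccc2c(c1)O[B:6]([Cl:5])O2>>C/[C:4](=[C:8](\C)[Cl:5])[B:6]1Oc2ccccc2O1`. The step drawn here, read from left to right, is a haloboration of an alkyne, boron and the halogen adding to one side over four centres.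

Three bonds form or break as drawn. C4-B6 forms, joining one alkyne carbon to boron. C8-Cl5 forms, joining the other alkyne carbon to the chlorine. B6-Cl5 breaks, parting the chlorine from boron. Two bonds therefore form and one breaks, and the four atoms C4, C8, B6 and Cl5 are the ones that take part. The link between C4 and C8, triple in the alkyne, is drawn double in the product, `C/[C:4](=[C:8](\C)[Cl:5])[B:6]1Oc2ccccc2O1`. That product is an alkene with four substituents. C4 has three neighbours: its methyl carbon, C8 and B6. C8 also has three: its methyl carbon, C4 and Cl5. As drawn, the two methyl groups stand on one side of the double bond, and B6 and Cl5 stand on the other. The alkyne is symmetric as drawn, so exchanging the labels C4 and C8 leads to the same product structure.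

At the reacting atoms, then, the groups are few. A methyl group sits on C4 and another on C8, and both remain in place from one end of the path to the other. B6 keeps its two ring oxygens throughout, exchanging Cl5 for C4 as its third neighbour. Cl5 has a single neighbour at each end of the path: B6 in the reactant and C8 in the product. The five-membered ring and the benzene ring appear unchanged on both sides of the drawing.

Energies are electronic, at B3LYP-D3(BJ)/def2-SVP in the gas phase, counted from the complex of the two partners; how far a bond has come means the share made of its change in Wiberg bond order between the path's two ends. 29.2 kcal/mol is the barrier, -7.8 kcal/mol the reaction energy. At the saddle point C4-B6 measures 1.67 Å (bond order 0.69), C8-Cl5 measures 2.42 Å (bond order 0.30) and B6-Cl5 measures 1.99 Å (bond order 0.71). 46%: so far, on the mean, the three forming and breaking bonds have come at the saddle point; over 35 steps of the class, computed alike, the median is 41%, and the middle eight tenths run from 36% to 46%: this step lies at the upper edge of that span, within a point of its end. Up to a reaction energy of -12.2 kcal/mol, their median, these steps make up the more downhill half, with saddle points at a median of 40%; the other half at 43%: in this class the bonds have come less far at the saddle points of the more downhill steps; this step is of the less downhill half. Three classes computed alike, in the order of their median reaction energies, each with that median and with the median of how far the bonds have come at its saddle points: 207 steps of the kind a 1,3-dipolar cycloaddition of a nitrile ylide to an alkyne: -86.8 kcal/mol, 19%; this step's own class, 35 steps: -12.2 kcal/mol, 41%; 47 steps of the kind an addition of a carboxylic acid to a carbodiimide over a ring of six, giving the O-acylisourea: -5.9 kcal/mol, 48%. Within 5 points of the median of this step's class: there lie eight of ten or more of its steps, and so much a next step of the class has to allow for; less far the more downhill that next step is.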